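In `N#CC[N:1]=[N+:7]=[N-:9].Fc1cc(F)cc(C[C:5]#[CH:2])c1>>N#CC[n:1]1[n:7][n:9][cH:2][c:5]1Cc1cc(F)cc(F)c1` two bonds have to be made, N1-C5 and N9-C2, and no two joined atoms part company. C5-C2 and N7-N9 stay in place and end up as ring bonds. It pays to read the labels with care. N1 is the nitrogen that carries the cyanomethyl group, N7 is the middle nitrogen with the formal plus charge, and N9 is the end nitrogen with the formal minus charge. C2 is the alkyne carbon that carries hydrogen, and C5 carries the methylene link to the difluorophenyl ring. N1 pairs with C5 as drawn, so the two substituents of the product stand on neighbouring ring atoms. The product ring has five members: three nitrogens and two carbons.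

As drawn, from left to right, this step is a 1,3-dipolar cycloaddition of an azide to an alkyne.

A synthetic chemist has two plain questions here. How high is the barrier for this pairing, and how much does that number depend on the level of theory? The saddle point and the minima on both sides were optimised at B3LYP-D3(BJ)/def2-SVP, and every other level here is a single point on those structures. What follows is electronic energy at B3LYP-D3(BJ)/def2-SVP in the gas phase, with each barrier counted from the separated molecules, wherever nothing else is named.

Take the shifts before the barriers, with one functional through three basis sets and then a second functional. To begin with, from B3LYP-D3(BJ)/def2-SVP to M06-2X/6-31G(d)//B3LYP-D3(BJ)/def2-SVP the barrier, counted from the separated molecules, rises by 4.6 kcal/mol; both barriers are in electronic energy in the gas phase. Next in the series, from B3LYP-D3(BJ)/def2-SVP to M06-2X/6-311+G(d,p)//B3LYP-D3(BJ)/def2-SVP the barrier, counted from the separated molecules, rises by 6.5 kcal/mol; both barriers are in electronic energy in the gas phase. In the third case, from B3LYP-D3(BJ)/def2-SVP to M06-2X/def2-TZVP//B3LYP-D3(BJ)/def2-SVP the barrier, counted from the separated molecules, rises by 10.1 kcal/mol; both barriers are in electronic energy in the gas phase. The other functional comes next, and from B3LYP-D3(BJ)/def2-SVP to ωB97X-D/6-311+G(d,p)//B3LYP-D3(BJ)/def2-SVP the barrier, counted from the separated molecules, rises by 5.7 kcal/mol; both barriers are in electronic energy in the gas phase.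

Now the barriers themselves, in the same order. The starting point is a barrier of 9.7 kcal/mol in electronic energy above the separated molecules at B3LYP-D3(BJ)/def2-SVP in the gas phase. Next stands a barrier of 14.3 kcal/mol in electronic energy above the separated molecules at M06-2X/6-31G(d)//B3LYP-D3(BJ)/def2-SVP in the gas phase. The series continues with a barrier of 16.2 kcal/mol in electronic energy above the separated molecules at M06-2X/6-311+G(d,p)//B3LYP-D3(BJ)/def2-SVP in the gas phase. Then comes a barrier of 19.8 kcal/mol in electronic energy above the separated molecules at M06-2X/def2-TZVP//B3LYP-D3(BJ)/def2-SVP in the gas phase. The last entry is a barrier of 15.4 kcal/mol in electronic energy above the separated molecules at ωB97X-D/6-311+G(d,p)//B3LYP-D3(BJ)/def2-SVP in the gas phase.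

What about the other end of the path, once the ring is closed? The same walk through the levels starts with a reaction energy that comes to -77.5 kcal/mol in electronic energy between the separate, relaxed molecules of the two sides at B3LYP-D3(BJ)/def2-SVP in the gas phase. Next is a reaction energy that comes to -82.1 kcal/mol in electronic energy between the separate, relaxed molecules of the two sides at M06-2X/6-31G(d)//B3LYP-D3(BJ)/def2-SVP in the gas phase. After that stands a reaction energy that comes to -76.4 kcal/mol in electronic energy between the separate, relaxed molecules of the two sides at M06-2X/6-311+G(d,p)//B3LYP-D3(BJ)/def2-SVP in the gas phase. Then comes a reaction energy that comes to -72.8 kcal/mol in electronic energy between the separate, relaxed molecules of the two sides at M06-2X/def2-TZVP//B3LYP-D3(BJ)/def2-SVP in the gas phase. The series closes with a reaction energy that comes to -78.5 kcal/mol in electronic energy between the separate, relaxed molecules of the two sides at ωB97X-D/6-311+G(d,p)//B3LYP-D3(BJ)/def2-SVP in the gas phase.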